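`c1ccc([C:1]#[N+:7][CH2-:3])cc1.COC(=O)OC[C:8]#[CH:5]>>COC(=O)OC[C:8]1=[CH:5][C:1](c2ccccc2)=[N:7][CH2:3]1`

`c1ccc([C:1]#[N+:7][CH2-:3])cc1.COCC[C:8]#[CH:5]>>COCC[C:8]1=[CH:5][C:1](c2ccccc2)=[N:7][CH2:3]1`

The pair shown is made of two reactions of a single class: from left to right as drawn, a 1,3-dipolar cycloaddition of a nitrile ylide to an alkyne each time.

The methoxycarbonyloxy member and the methoxymethyl member share one molecule on the left-hand side, the nitrile ylide `c1ccc([C:1]#[N+:7][CH2-:3])cc1`. In it a phenyl ring stands on C1, C1 is triple-bonded to N7, N7 bears a positive formal charge, and the methylene carbon C3 on N7 bears a negative one. The other molecule on the left-hand side is a terminal alkyne in each member, with a triple bond between C5, which carries the hydrogen, and C8, which carries the chain: `C#CCOC(=O)OC` in the methoxycarbonyloxy member, `C#CCCOC` in the methoxymethyl member.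

The right-hand side of each member is a single molecule with a five-membered ring: `COC(=O)OC[C:8]1=[CH:5][C:1](c2ccccc2)=[N:7][CH2:3]1` in the methoxycarbonyloxy member, `COCC[C:8]1=[CH:5][C:1](c2ccccc2)=[N:7][CH2:3]1` in the methoxymethyl member. The ring runs from C1 through C5, C8, C3 and N7 back to C1. Two bonds are new on this side: C1-C5 forms and C3-C8 forms. No connection between atoms is gone. C5-C8 is a triple bond on the left-hand side and a double bond on the right-hand side. The carbon-nitrogen triple bond of the ylide is a double bond on the right-hand side, and the two formal charges are gone.

The one group that is changed is attached to the linking methylene carbon on C8: a methoxycarbonyloxy group in the methoxycarbonyloxy member, a methoxymethyl group in the methoxymethyl member. That one carbon separates the changed group from C8, on the left-hand side and on the right-hand side alike.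

Lower means more negative or less positive, and a lower member is named only where the two differ by more than 1.0 kcal/mol; the four reaction energies are electronic energies, computed at B3LYP-D3(BJ)/def2-SVP; the four numbers rest on the structures optimised in the gas phase; one definition serves both members: right-hand side less left-hand side, taken between the separate, relaxed molecules of the two sides.

The reaction energies in the gas phase are -96.7 kcal/mol (the methoxycarbonyloxy member) and -94.7 kcal/mol (the methoxymethyl member), so that the methoxycarbonyloxy member lies 2.0 kcal/mol lower.

In a conductor-like polarizable continuum model of toluene the methoxycarbonyloxy member shows a reaction energy of -96.0 kcal/mol, the methoxymethyl member one of -94.1 kcal/mol: a difference of 1.9 kcal/mol, and the methoxycarbonyloxy member lies lower.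

The difference, the methoxymethyl member's reaction energy less the methoxycarbonyloxy member's, is itself a reaction energy: that of a formal exchange, the methoxymethyl member's reaction run forwards and the methoxycarbonyloxy member's run backwards.

The step from the gas phase to the conductor-like model of toluene changes the reaction energy of the methoxycarbonyloxy member by +0.7 kcal/mol and that of the methoxymethyl member by +0.6 kcal/mol: the difference goes from +2.0 kcal/mol to +1.9 kcal/mol, a change of 0.1 kcal/mol.

In this class, where 175 pairs of 187 reactions are counted, the median shift of a reaction energy is 0.6 kcal/mol in size, the median change of a difference 0.2 kcal/mol; eight in ten differences change by 0.3 kcal/mol or less; for the 99 pairs that can be ranked in the gas phase, the ranking in the conductor-like model of toluene is the same in 93, reversed in none and too close to call in 6; that count includes this pair.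

For a pair of the class that was not counted, the difference in the gas phase serves as the estimate in the conductor-like model of toluene, to within 0.3 kcal/mol eight times out of ten; of the 99 ranked pairs the ranking survives in 93; for a single reaction energy the median shift is 0.6 kcal/mol, two times the difference's 0.2 kcal/mol or more; what is measured is the change of medium, not the error of the continuum model.

Held against that rule, this pair's difference changes by 0.1 kcal/mol, within the rule's 0.3 kcal/mol; in the gas phase as in the conductor-like model of toluene, the lower reaction energy belongs to the methoxycarbonyloxy member.

How often such an estimate holds was counted on some computed cases of the class; for further cases it may hold less often.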